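How high is the barrier to this motion? Turn to the drawing, and you can build the answer from there.

`c1(c[c:3](C(F)([F:9])F)[c:8]([cH:4]c1)-[c:10]1[cH:5]cs[c:7]1/[CH:1]=N/NC[C@H]1C[C@H](CNC1)C(=O)O)C(F)(F)F`

You are looking at a five-membered thiophene ring and a phenyl ring, joined by the bond C10-C8, and that bond is the moving part. The motion is the passage of two linked aromatic rings through one plane. Start and end are drawn alike, with every bond intact throughout. The chain on C7 runs through two nitrogens and a methylene group to a six-membered ring with one nitrogen, and that ring also carries a carboxylic acid. The phenyl ring holds a second trifluoromethyl group, opposite C8. What sits beside the moving bond? Next to the axis, C3 bears a trifluoromethyl group, C4 bears a hydrogen, C7 bears an alkene or imine carbon and C5 bears a hydrogen. A neural network potential named OrbMol v2 yielded both energies and geometries.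

The forecaster weighed the two flat forms and took the one with the large groups on opposite sides, since the alternative set the hydrazone against the trifluoromethyl group and looked far worse. That left a pair of large-against-hydrogen encounters at once, much as in a doubly ortho substituted biaryl. The forecaster reckoned that the five-membered ring helped, its outer bonds splaying apart to open the bays, and that the imine arm could turn out of the thiophene plane or tuck its own hydrogen inward. The trifluoromethyl group could gear so that one fluorine straddled H5, while the central bond stretched and the rings bent. The forecaster therefore put the main cost on the fluorines against H5, added a further share for the imine side and the lost relaxation, and let the gain in conjugation near the flat form offset only a little. For the start, the forecaster judged that the trifluoromethyl group and the hydrazone pushed the rings well away from a shared plane, though short of a right angle, and that the distant amino acid ring played no part.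

Now you can turn to the result. Gas-phase electronic energy is meant, counted from the starting minimum, save where noted. The path climbs to a saddle point 15.9 kcal/mol above the start in electronic energy, and the same crossing costs 16.4 kcal/mol as the free energy of activation at 298 K (low modes treated after Grimme). The path began from one starting conformer. The guess for the barrier in electronic energy, 13.0 kcal/mol, turned out 2.9 kcal/mol too low. The potential was fitted to ωB97M-V with def2-TZVPD.

How far do the rings swing? The twist of one ring against the other moves from about 75° through 4° at the top to about 75°. On the twist at the start the forecaster gave 68°, which is about 7° too narrow. Who meets whom as the rings pass? At the top C7 faces C4 and C5 faces C3. On the edge where C7 faces C4, the closest contact at the top is H1···H4 at 1.95 Å, and where C5 passes C3, H5···F9 closes to 2.12 Å at the top. At the top the torsion C7-C10-C8-C3 comes to -173°. At the top C10-C8 stands at 1.50 Å; it is 1.49 Å at the outset and 1.49 Å at the finish, and the angle C7-C10-C8 moves from 121° through 124° at the top to 121°.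

Where does the motion finish? The end minus the start comes to 0.8 kcal/mol in electronic energy, and the two count as level, and in free energy at 298 K the end lies at 0.4 kcal/mol against the start. Keep one limit in view as you leave this molecule. Only this passage was computed, not the one that brings C7 past C3.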